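Which groups sit on the reacting atoms? In the reactant `[CH3:1][CH2:6][S@:3](C)=[N:7]C(=O)OC1CCC1`, sulfur S3 carries a methyl group and an ethyl group and is doubly bonded to N7, and N7 carries a carbonyl carbon whose single-bonded oxygen leads to a cyclobutyl ring.

What is the step as drawn? It is `C[S@@:3]([CH2:6][CH3:1])=[N:7]C(=O)OC1CCC1>>[CH2:1]=[CH2:6].C[S:3][NH:7]C(=O)OC1CCC1`.

As drawn, from left to right, this step is a syn elimination of a sulfilimine over five centres, the nitrogen taking the beta hydrogen, giving an alkene and a sulfenamide.

Which atoms of the ethyl group take part? C6 is the methylene carbon bonded to S3, and C1 is the terminal methyl carbon, with H1 among its three hydrogens. N7 carries no hydrogen on the reactant side.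

What stands on the product side? One molecule is ethene, `[CH2:1]=[CH2:6]`, built from C1 and C6 with two hydrogens on each. The other is the sulfenamide `C[S:3][NH:7]C(=O)OC1CCC1`, in which S3 carries the methyl group and a single bond to N7, while N7 carries the former H1 and the carbonyl carbon.

Which bonds change? H1 passes from C1 to N7: H1-C1 breaks and H1-N7 forms. C6-S3 breaks as well, and C1-C6 rises to a double bond. The sulfur-nitrogen bond is drawn double on the reactant side and single on the product side.

What becomes of the configuration at sulfur? S3 is drawn with a defined configuration in the reactant and with none in the sulfenamide.

Each reaction energy is taken between the separate, relaxed molecules of the two sides; both levels are run on one set of geometries, from B3LYP-D3(BJ)/def2-SVP; all energies are electronic energies in the gas phase.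

The reaction energy of this step is -1.5 kcal/mol at B3LYP-D3(BJ)/def2-SVP, 3.1 kcal/mol at ωB97M-V/def2-TZVP, a shift of +4.6 kcal/mol; the two levels give the reaction energy opposite signs.

For this class (95 counted steps), the shift has its median at +4.6 kcal/mol; +3.8 kcal/mol to +5.8 kcal/mol holds eight of ten; this step is among those counted and lies inside that span.

Given a further step of the class, the class's rule gives that step's reaction energy at ωB97M-V/def2-TZVP as the one at B3LYP-D3(BJ)/def2-SVP plus 4.6 kcal/mol, usually to within 1.2 kcal/mol (how far that span reaches from its median); the margin tells how well the one level can stand in for the other in this class, not how accurate either is.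

On this step -1.5 kcal/mol plus 4.6 kcal/mol gives 3.1 kcal/mol, which is the value computed at ωB97M-V/def2-TZVP to the tenth; without the median shift the two values lie 4.6 kcal/mol apart.

How often such an estimate holds was counted on some computed cases of the class; for further cases it may hold less often.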